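`[CH:2]#[N+:7][NH-:3].O=[N+]([O-])c1cccc([C:1]#[CH:9])c1>>O=[N+]([O-])c1cccc(-[c:1]2[nH:3][n:7][cH:2][cH:9]2)c1`

`[CH:2]#[N+:7][NH-:3].Fc1c(F)c(F)c([C:1]#[CH:9])c(F)c1F>>Fc1c(F)c(F)c(-[c:1]2[nH:3][n:7][cH:2][cH:9]2)c(F)c1F`

One class holds both reactions shown: taken from left to right as drawn, either one is a 1,3-dipolar cycloaddition of a nitrile imine to an alkyne.

Both the 3-nitrophenyl member and the pentafluorophenyl member start from the same nitrile imine, a chain of three heavy atoms: C2 carries a hydrogen and is triple-bonded to N7, and N7 is bonded to N3, which carries the other hydrogen. N7 bears a formal plus charge and N3 a formal minus charge. The partner on the left-hand side is an alkyne in each member: C9 carries a hydrogen, C1 carries the aryl group, and a triple bond joins the two carbons. The right-hand side of each reaction is a single molecule with a ring of five atoms, in the order C1, N3, N7, C2, C9. Two bonds form, the same in both members: C2-C9 and N3-C1. The triple bonds C2-N7 and C9-C1 are gone, and each of those atom pairs remains joined as a bond of the ring. The formal charges on N7 and N3 are gone as well.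

The one group that changes is the aryl group on C1: 3-nitrophenyl in one member, pentafluorophenyl in the other. On both sides it is bonded directly to C1, an atom whose bonds change. On the left, C1 is the alkyne carbon joined to C9; on the right, C1 is the ring carbon between N3 and C9. In the 3-nitrophenyl member, the nitro group lies further off, at the third position of the benzene ring counted from the carbon bonded to C1. In the pentafluorophenyl member, each of the other five carbons of that ring carries a fluorine.

The four reaction energies are electronic energies, computed for the gas phase; one definition serves both members: right-hand side less left-hand side, taken between the separate, relaxed molecules of the two sides; reactants and products keep the structures optimised at B3LYP-D3(BJ)/def2-SVP, at whichever level their energy is computed; which member has the lower, that is the more negative, reaction energy is said only for differences above 1.0 kcal/mol.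

The reaction energies at M06-2X/def2-TZVP are -108.6 kcal/mol (the 3-nitrophenyl member) and -109.7 kcal/mol (the pentafluorophenyl member), so that the pentafluorophenyl member lies 1.1 kcal/mol lower.

Taken at ωB97M-V/def2-TZVP, the reaction energy is -111.6 kcal/mol in the 3-nitrophenyl member's case and -112.6 kcal/mol in the pentafluorophenyl member's: too close to call, the difference being 1.0 kcal/mol.

The difference, the pentafluorophenyl member's reaction energy less the 3-nitrophenyl member's, is itself a reaction energy: that of a formal exchange, the pentafluorophenyl member's reaction run forwards and the 3-nitrophenyl member's run backwards.

As the level changes, the 3-nitrophenyl member's reaction energy shifts by -3.0 kcal/mol, the pentafluorophenyl member's by -2.9 kcal/mol; the difference between the two changes by 0.1 kcal/mol, from -1.1 kcal/mol to -1.0 kcal/mol.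

Within the class (190 counted pairs from 199 reactions), this change of level shifts a reaction energy by 4.2 kcal/mol and the difference within a pair by 0.3 kcal/mol, median sizes; in eight pairs out of ten the difference changes by at most 0.6 kcal/mol; a lower member can be named at M06-2X/def2-TZVP in 137 pairs: at ωB97M-V/def2-TZVP the same member is lower in 130, the other in none, and the call is too close in 7; the pairs counted for the class include this pair.

If a further pair from the class is to be judged, take the difference as it stands at M06-2X/def2-TZVP and use that value at ωB97M-V/def2-TZVP: eight pairs out of ten stay within 0.6 kcal/mol; of the 137 ranked pairs the ranking survives in 130; for a single reaction energy the median shift is 4.2 kcal/mol: at least twice a difference's 0.3 kcal/mol; the counts compare one setting with the other and give no verdict on either level.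

This pair: a change of 0.1 kcal/mol in the difference, within the 0.6 kcal/mol that covers eight pairs in ten; the pentafluorophenyl member lies lower at M06-2X/def2-TZVP, while at ωB97M-V/def2-TZVP no lower member can be named.

How often such an estimate holds was counted on some computed cases of the class; for further cases it may hold less often.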